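The forecaster thought of a ylide with a high-lying filled orbital meeting an essentially unactivated alkene on seeing `CC/[CH:9]=[N+:1](/C)[CH2-:3].C/[CH:7]=[CH:6]/CC#N>>CC[C@H:9]1[N:1](C)[CH2:3][C@H:6](CC#N)[C@H:7]1C`. The step drawn here, read from left to right, is a 1,3-dipolar cycloaddition of an azomethine ylide to an alkene. Partner A is `[CH2-:3]/[N+:1](C)=[CH:9]\CC`, which bears N1, C3 and C9, and partner B is `C/[CH:7]=[CH:6]/CC#N`, which bears C6 and C7.

Let us read the drawing slowly before we go on. N1 carries a methyl group and links the two ends of partner A: C9 bears the ethyl group and C3 is a bare methylene end. In partner B, C6 bears the cyanomethyl group and C7 bears the methyl group. Two bonds form, C9-C7 and C3-C6, and a five-membered ring closes with N1 in it. C7-C6 drops to a single bond and C9-N1 drops to a single bond.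

The forecaster reasoned that the methylene should insulate the cyano group from the double bond. It thought the two alkyl groups on the alkene and the ethyl group on C9 should add cost. It reasoned as well that a very reactive ylide should keep the barrier within reach. The forecaster judged the barrier from this balance.

The forecaster reasoned that the unsubstituted C3 should be exposed and should carry the greater negative charge. It expected the shorter partial bond at C3-C6. It expected C9-C7 to be the longer one with C9 carrying its ethyl group and meeting the methyl-bearing C7. It reasoned that two pi bonds turning into two sigma bonds should make the step strongly exothermic, and that neutralizing the dipole should add to this. It expected an early transition state with both forming bonds still long.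

Now we turn to the calculation, and we start at the saddle point itself, which it characterises by a single imaginary frequency of 284i cm-1. At the ethyl-bearing end, the optimised structure has C9-C7 measuring 2.53 Å at the transition state. The forecast of 2.40 Å for C9-C7 turned out 0.13 Å too short, which counts as a hit. At the methylene end we find C3-C6 measuring 2.45 Å. The forecast of 2.22 Å for C3-C6 turned out 0.23 Å too short. For scale, the product has C9-C7 measuring 1.55 Å at the product end of the path and C3-C6 measuring 1.53 Å.

We need energies next, and first the convention: unless something else is named, an energy here is an enthalpy at ωB97M-V/def2-TZVP on geometries from B3LYP-D3(BJ)/def2-SVP in the gas phase and a barrier is counted from the complex of the two partners. Between the two ends of the step, the calculation gives a reaction energy that comes to -62.0 kcal/mol between the minima at the two ends of the path, in enthalpy at ωB97M-V/def2-TZVP//B3LYP-D3(BJ)/def2-SVP in the gas phase. The climb comes out as an 8.3 kcal/mol barrier above the complex of the two partners, in enthalpy at ωB97M-V/def2-TZVP//B3LYP-D3(BJ)/def2-SVP in the gas phase. The blind forecast of 13.0 kcal/mol for the barrier in enthalpy above the complex of the two partners at ωB97M-V/def2-TZVP//B3LYP-D3(BJ)/def2-SVP in the gas phase turned out 4.7 kcal/mol too high.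

Two more energies describe the partners at that geometry. The electronic distortion energy of partner A at B3LYP-D3(BJ)/def2-SVP in the gas phase, 9.2 kcal/mol, and that of partner B, 9.2 kcal/mol, are about the same. The distorted pair then meets with an electronic interaction energy of -19.4 kcal/mol between the two distorted partners at the transition state at B3LYP-D3(BJ)/def2-SVP in the gas phase.

Now the electrons and the bonds. The bond orders are of Wiberg's kind, in the IAO basis and the charges are IAO charges, at B3LYP-D3(BJ)/def2-SVP. Between the frontier orbitals, the gap from the HOMO of partner B to the LUMO of partner A at B3LYP-D3(BJ)/def2-SVP, 7.5 eV, is larger than the gap from the HOMO of partner A to the LUMO of partner B at B3LYP-D3(BJ)/def2-SVP, 3.9 eV. Partner A has given up 0.17 e of charge at the transition state, and partner B has taken up 0.17 e of charge at the transition state. The new bonds stand at a bond order of 0.26 for C9-C7 at the transition state and a bond order of 0.27 for C3-C6. The old framework has a bond order of 1.31 for C9-N1, a bond order of 1.62 for C7-C6 and a bond order of 1.33 for C3-N1. The two forming bonds have made 26% of their change in bond order on average, and at the transition state, C3-C6 and C9-C7 are about equally far along. Along the path the bonds change in one stage. The blind forecast that the transition state would be early holds: the transition state is early.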